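`Brc1ccc(/[CH:7]=[CH:9]/[CH:3]=[CH:2]\[CH:8]=[CH:11]/[CH:6]=[CH2:1])cc1`

Look at the two ends of the chain, everyone, and start with what hangs on them. C7 carries one hydrogen and a para-bromophenyl group, with the bromine on the ring position opposite the chain. C1, at the other end, is a methylene end with nothing else on it. Here is the step as drawn: `Brc1ccc(/[CH:7]=[CH:9]/[CH:3]=[CH:2]\[CH:8]=[CH:11]/[CH:6]=[CH2:1])cc1>>Brc1ccc([C@@H:7]2[CH2:1]\[CH:6]=[CH:11]/[CH:8]=[CH:2]\[CH:3]=[CH:9]/2)cc1`.

What has to change? C7 is joined to C1, so a ring closes: C1-C7 forms. Along the chain, C6-C11, C8-C2 and C3-C9 rise to double bonds, and C1-C6, C11-C8, C2-C3 and C9-C7 drop to single bonds. The product ring, as drawn, has eight atoms, and the aryl group stays on it as a substituent.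

The step drawn here, read from left to right, is an 8 pi electrocyclic ring closure of an octatetraene.

The barrier is counted from the lowest conformer of the tetraene; the reactant end of the computed path is a coiled form of the chain that lies above that conformer, so a height counted from that end is smaller and is not the barrier of the reaction.

How high is the climb, then? And which number do you quote, when one saddle point can be counted in several kinds of energy and at several levels? Let us fix a convention. Unless something else is named, barriers are counted from the reactant at its lowest located minimum and given in electronic energy, in the gas phase, at ωB97M-V/def2-TZVP//B3LYP-D3(BJ)/def2-SVP.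

On that convention, the calculation finds a barrier of 15.9 kcal/mol at ωB97M-V/def2-TZVP//B3LYP-D3(BJ)/def2-SVP in the gas phase, in electronic energy, above the reactant at its lowest located minimum.

That is the bare electronic energy. What do you get once the zero-point energy comes in? You get a barrier of 16.6 kcal/mol at ωB97M-V/def2-TZVP//B3LYP-D3(BJ)/def2-SVP in the gas phase, in electronic energy with zero-point energy, above the reactant at its lowest located minimum. And the enthalpy? Here the step has a barrier of 15.6 kcal/mol at ωB97M-V/def2-TZVP//B3LYP-D3(BJ)/def2-SVP in the gas phase, in enthalpy, above the reactant at its lowest located minimum. Now go on to free energy, where the step shows a barrier of 18.7 kcal/mol at ωB97M-V/def2-TZVP//B3LYP-D3(BJ)/def2-SVP in the gas phase, in free energy (harmonic, 1 atm), above the reactant at its lowest located minimum. On the geometry's own footing, going from electronic energy to free energy (harmonic, 1 atm) at B3LYP-D3(BJ)/def2-SVP in the gas phase raises the barrier, counted from the reactant at its lowest located minimum, by 2.8 kcal/mol.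

What about the soft vibrations? The treatment of low modes after Grimme gives each vibration an entropy between that of a harmonic oscillator and that of a free rotor, the softer the vibration the closer to the rotor, while zero-point energy and enthalpy stay harmonic. With it you have a barrier of 18.1 kcal/mol at ωB97M-V/def2-TZVP//B3LYP-D3(BJ)/def2-SVP in the gas phase, in free energy (low modes after Grimme, 1 atm), above the reactant at its lowest located minimum.

Now change the standard state. The harmonic treatment then gives a barrier of 18.7 kcal/mol at ωB97M-V/def2-TZVP//B3LYP-D3(BJ)/def2-SVP in the gas phase, in free energy (harmonic, 1 M), above the reactant at its lowest located minimum. The treatment after Grimme gives a barrier of 18.1 kcal/mol at ωB97M-V/def2-TZVP//B3LYP-D3(BJ)/def2-SVP in the gas phase, in free energy (low modes after Grimme, 1 M), above the reactant at its lowest located minimum.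

Keep the geometries and change the method: what then? The barrier in electronic energy above the reactant at its lowest located minimum in the gas phase, always with the saddle point and the minima on both sides as optimised at B3LYP-D3(BJ)/def2-SVP, comes to 12.7 kcal/mol at B3LYP-D3(BJ)/def2-SVP, 18.0 kcal/mol at B3LYP/6-31G(d), 12.2 kcal/mol at B3LYP-D3(BJ)/6-31G(d), 15.5 kcal/mol at ωB97X-D/def2-TZVP and 15.9 kcal/mol at ωB97M-V/def2-TZVP.

Take these one at a time. From B3LYP-D3(BJ)/def2-SVP to B3LYP/6-31G(d)//B3LYP-D3(BJ)/def2-SVP the barrier, counted from the reactant at its lowest located minimum, rises by 5.3 kcal/mol; both barriers are in electronic energy in the gas phase. Next, from B3LYP-D3(BJ)/def2-SVP to B3LYP-D3(BJ)/6-31G(d)//B3LYP-D3(BJ)/def2-SVP the barrier, counted from the reactant at its lowest located minimum, moves by 0.5 kcal/mol: the two values count as about the same; both barriers are in electronic energy in the gas phase. And finally, from B3LYP-D3(BJ)/def2-SVP to ωB97X-D/def2-TZVP//B3LYP-D3(BJ)/def2-SVP the barrier, counted from the reactant at its lowest located minimum, rises by 2.8 kcal/mol; both barriers are in electronic energy in the gas phase.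

Where does the step lead? The step has a reaction energy of -14.7 kcal/mol at B3LYP-D3(BJ)/def2-SVP in the gas phase, in electronic energy, between the minima at the two ends of the path. It also has a reaction energy of -21.1 kcal/mol at ωB97M-V/def2-TZVP//B3LYP-D3(BJ)/def2-SVP in the gas phase, in electronic energy, between the minima at the two ends of the path.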